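Let us start with what the forecaster could see, and what not. It had the two drawn molecules, the product, the bonds that change, and the method. It saw no energy, no length and no charge from the calculation.

Here are the two molecules on the board: partner A is `[CH2:6]=[C:3]([CH:1]=[O:9])CC`, which bears C1, C3, C6 and O9, and partner B is `[CH:8]1=[CH:5]OCC1`, which bears C5 and C8. In partner A the atoms C6, C3, C1 and O9 make a chain of four, with an ethyl group on C3. In partner B the carbon C5 carries the ring oxygen and C8 is its neighbour in a ring of five atoms. Two bonds form: C6-C8 closes on the carbon side and O9-C5 closes on the oxygen side. The whole change reads `CC[C:3](=[CH2:6])[CH:1]=[O:9].C1C[CH:8]=[CH:5]O1>>CC[C:3]1=[CH:1][O:9][C@H:5]2OCC[C@H:8]2[CH2:6]1`. The reacting atoms make a ring of six atoms at the transition state, and the arrangement is endo.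

Now the reasoning from the structures alone. The forecaster reasoned that the ring oxygen on C5 pushes density onto C8, so that C8 would be the nucleophilic carbon. It reasoned that the terminal methylene carbon of the enal would be the electrophilic end. From this one would expect the carbon-carbon contact to be the tighter of the two at the saddle point. The forecaster thought the carbonyl oxygen a poor nucleophile, and it expected the carbon-oxygen contact to be still long. The forecaster judged that the step should release energy, and it expected a transition state that comes early, with the reactants not much bent. For the barrier, the forecaster assumed a modest electronic part. On top of that it expected a large penalty in entropy for uniting two molecules.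

We turn to the calculation, geometry before energy. On the carbon side, the optimised saddle point has C6-C8 measuring 1.99 Å at the transition state, against C6-C8 measuring 1.53 Å at the product end of the path. The blind forecast of 2.08 Å for C6-C8 at the transition state was 0.09 Å too long, which counts as a hit. On the oxygen side we find O9-C5 measuring 2.39 Å, and the finished bond shows O9-C5 measuring 1.43 Å at the product end of the path. For this second contact, the blind forecast of 2.55 Å for O9-C5 at the transition state was 0.16 Å too long.

How far have the bonds come? A word on the yardstick: the bond orders are of Wiberg's kind, in the IAO basis and the charges are IAO charges, at B3LYP-D3(BJ)/def2-SVP. By that yardstick C6-C8 has made 50% of its change in bond order at the transition state, while O9-C5 has made 19% of its change in bond order. The sequence is plain as well: along the path O9-C5 lags behind C6-C8, and along the path the bonds change in one stage. Over both contacts, the two forming bonds have made 34% of their change in bond order on average at the transition state. As to where the saddle point lies on the path, the blind forecast that the transition state would be early holds: the transition state is early.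

What does it cost to bring the two molecules into that shape? Before we write any energy down, the convention: unless something else is named, an energy here is a free energy (low modes after Grimme, 1 atm) at ωB97M-V/def2-TZVP on geometries from B3LYP-D3(BJ)/def2-SVP in the gas phase, and a barrier is counted from the separated molecules. Splitting the electronic barrier between the two molecules, the electronic distortion energy of partner B at B3LYP-D3(BJ)/def2-SVP in the gas phase, 8.6 kcal/mol, is smaller than that of partner A, 19.9 kcal/mol. Against that cost stands an electronic interaction energy of -14.6 kcal/mol between the two distorted partners at the transition state at B3LYP-D3(BJ)/def2-SVP in the gas phase. The result is a barrier in electronic energy above the separated molecules at B3LYP-D3(BJ)/def2-SVP in the gas phase that comes to 13.8 kcal/mol. The charge moves too: partner B has given up 0.28 e of charge at the transition state.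

What lies on the far side of the saddle point? The calculation finds a reaction energy of -13.5 kcal/mol in free energy (low modes after Grimme, 1 atm) between the separate, relaxed molecules of the two sides at ωB97M-V/def2-TZVP//B3LYP-D3(BJ)/def2-SVP in the gas phase.

That leaves the height of the climb in free energy. We write on the board a barrier in free energy (low modes after Grimme, 1 atm) above the separated molecules at ωB97M-V/def2-TZVP//B3LYP-D3(BJ)/def2-SVP in the gas phase that comes to 36.4 kcal/mol. Set beside this number, the blind forecast of 24.0 kcal/mol for the barrier in free energy (low modes after Grimme, 1 atm) above the separated molecules at ωB97M-V/def2-TZVP//B3LYP-D3(BJ)/def2-SVP in the gas phase was 12.4 kcal/mol too low.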